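Notes to self on the hydrogen shift in `[H]/[O+:1]=[C-:3]/[CH2:7]C(C)=O`. Bonds to keep in view: C3-H7 forms and C7-H7 breaks. That is the whole list of bonds made and broken as drawn. H7 leaves C7 and ends on the neighbouring carbon C3, giving `CC(=O)/[CH:7]=[CH:3]/[OH:1]`.

Reading the reactant as drawn: C3 carries a formal negative charge and is double-bonded to O1, which carries the formal positive charge and its own hydrogen. C3 is also attached to C7. C7 is a methylene carbon, holding H7 and one further hydrogen, and it bears the acetyl group. In the product both formal charges are gone. O1 is a plain hydroxyl oxygen, C3 has picked up H7, and C7 keeps a single hydrogen next to the acetyl group. In the drawing, C3-O1 drops to a single bond and C3-C7 rises to a double bond. The acetyl group itself is drawn the same on both sides.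

At the saddle point the three atoms C3, C7 and H7 make up a ring, with H7 bridging the two carbons. O1 is outside that ring, and so is the C3-O1 bond.

Questions to carry along the path. Where in the stretch of bond change does the transition state lie? How far has each of the two bonds to H7 come when the top is reached? Does the change run through in a single sweep or in separate phases? How high is the climb?

Conventions, so I do not have to look them up again: barriers are counted from the minimum at the reactant end of the path; unless something else is named they are given in electronic energy, in the gas phase, at B3LYP-D3(BJ)/def2-SVP. Also, by bond order is meant the Wiberg bond order in the IAO basis, by charge the IAO charge.

Starting from the reactant end, the thing to watch is where H7 stands between its two carbons. In the calculation, 25% into the stretch of the path in which the bonds change, the electronic energy at B3LYP-D3(BJ)/def2-SVP in the gas phase stands at 10.9 kcal/mol above the minimum at the reactant end of the path; C3-H7 is 1.59 Å long (bond order 0.15), C7-H7 is 1.16 Å long (0.74).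

Next, the location of the top: the transition state comes at 56% of the stretch of the path in which the bonds change. On the character of that saddle point, judged by how far the bond changes have come, the transition state is central. For the two bonds to H7 there, at the transition state, C7-H7 and C3-H7 are about equally far along. Their midpoints are worth writing down as well: C7-H7 reaches half of its change at 53% of the stretch of the path in which the bonds change, and C3-H7 reaches half of its change at 56% of that stretch. As for phases, along the path the bonds change in one stage.

Past the top, look again at H7 and at which carbon now holds it. On the product side, 75% into the stretch of the path in which the bonds change, the electronic energy at B3LYP-D3(BJ)/def2-SVP in the gas phase stands at 13.8 kcal/mol above the minimum at the reactant end of the path; C3-H7 is 1.20 Å long (bond order 0.74), C7-H7 is 1.55 Å long (0.18).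

That leaves the height. The path's own top corresponds to a barrier in electronic energy above the minimum at the reactant end of the path at B3LYP-D3(BJ)/def2-SVP in the gas phase that comes to 21.2 kcal/mol. A single-point energy on the same geometries yields a barrier in electronic energy above the minimum at the reactant end of the path at ωB97M-V/def2-TZVP//B3LYP-D3(BJ)/def2-SVP in the gas phase that comes to 22.6 kcal/mol.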